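The bonds to be made and broken in `C[Se@@:6](=[O:9])[C:4]1(CC#N)CC[CH2:3]1>>C[Se:6][OH:9].N#CC[C:4]1=[CH:3]CC1` are H3-O9, H3-C3 and C4-Se6. As drawn, from left to right, this step is a selenoxide syn elimination.

Note on the reactant `C[Se@@:6](=[O:9])[C:4]1(CC#N)CC[CH2:3]1`: the skeleton is a cyclobutane ring. C4 is a ring carbon with no hydrogen. Besides its two ring bonds it bears Se6 and a cyanomethyl arm, a methylene carrying the cyano group. C3, its ring neighbour, is a methylene, and H3 is one of its two hydrogens. Se6 bears the methyl group, C4 and the terminal oxygen O9, and it is drawn as a stereocentre.

Now the changes. O9 takes H3 from C3: H3-O9 forms and H3-C3 breaks. C4-Se6 breaks too, and the one molecule becomes two. Se6-O9 drops to a single bond, and C3-C4 rises to a double bond. New in `N#CC[C:4]1=[CH:3]CC1`: a cyclobutene ring, with the cyanomethyl arm on C4 and one hydrogen on C3. New in `C[Se:6][OH:9]`: a hydroxyl group on selenium, made of O9 and H3, beside the methyl group. At the saddle point, H3, O9, Se6, C4 and C3 form a ring of five atoms.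

Both barriers count from the reactant at its lowest located minimum, at B3LYP-D3(BJ)/def2-SVP, with geometries and harmonic frequencies of that level, as an ideal gas at 298.15 K and 1 atm; in this class one molecule passes through the saddle point. A free energy of activation holds more than the electronic barrier: the changes in zero-point energy and thermal enthalpy, and the entropy change times minus the temperature. This step's barrier is 19.2 kcal/mol in electronic energy and 15.7 kcal/mol in free energy: a correction of -3.5 kcal/mol. 158 steps counted for the class: a median correction of -3.6 kcal/mol, four in five between -4.4 kcal/mol and -2.9 kcal/mol; this step's correction lies inside that range. Once 3.6 kcal/mol was taken off, the electronic barrier came within the margin, 0.8 kcal/mol, of the barrier in free energy in at least four of five counted steps; estimate a further step likewise. On this step the rule predicts 15.6 kcal/mol, the calculation finds 15.7 kcal/mol, 0.1 kcal/mol away, inside the margin. On the same geometries the more reliable ωB97M-V/def2-TZVP gives this step an electronic barrier of 27.1 kcal/mol.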